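In the reaction `C1CC1[N+:2](=[CH2:3])[O-:5].C/[CH:1]=[N:8]/C>>C[C@@H:1]1[O:5][N:2](C2CC2)[CH2:3][N:8]1C`, a cyclopropyl group sits on the nitrone nitrogen N2, next to the reacting atoms C3 and O5, and a methyl group sits on each reacting atom of the imine, C1 and N8. As drawn, from left to right, this step is a 1,3-dipolar cycloaddition of a nitrone to an imine. The nitrone is drawn with a formal positive charge on N2 and a formal negative charge on O5. Its carbon C3 is a methylene end, doubly bonded to N2, and O5 is singly bonded to N2. In the imine, C1 bears one hydrogen and is doubly bonded to N8. Two bonds form: C3-N8 joins the methylene carbon to the imine nitrogen, and O5-C1 joins the nitrone oxygen to the imine carbon. C3-N2 drops to a single bond, and N8-C1 drops to a single bond. The product is a neutral ring of five atoms, running C1, O5, N2, C3, N8. C1 is a stereocentre in the product, drawn with one defined configuration. Barriers are heights above the separated molecules; the barriers told here are electronic energies, all at B3LYP-D3(BJ)/def2-SVP; nothing was optimised in a solvent model: the gas-phase geometries are kept, and the energy in such a model is computed on them as they are. In the gas phase this step's barrier is 7.1 kcal/mol; in a conductor-like polarizable continuum model of acetonitrile it is 9.9 kcal/mol; the shift with the change of medium is +2.8 kcal/mol. Looking at all 63 counted steps of this class, eight of ten shifts lie from +2.4 kcal/mol to +4.8 kcal/mol, around a median of +3.7 kcal/mol; this step is one of the counted; it lies within that span. When a further step of the class is taken up, add 3.7 kcal/mol to the value in the gas phase, and the result estimates that step's barrier in the conductor-like model of acetonitrile; the margin on that is 1.3 kcal/mol, the span's greatest distance from the median; the margin is on the shift alone, not on how true the continuum model is. For the step at hand, 7.1 kcal/mol plus 3.7 kcal/mol gives 10.8 kcal/mol, beside 9.9 kcal/mol computed in the conductor-like model of acetonitrile; the gap, 0.9 kcal/mol, lies inside the margin; with nothing added the gap would be 2.8 kcal/mol.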